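`C[C:8](=[O:10])[CH:7]=[C:3]=[O:1].C[C:2]#[CH:4]>>C[c:8]1[o:10][cH:4][c:2](C)[c:3](=[O:1])[cH:7]1`

`C1CCC([C:8]([CH:7]=[C:3]=[O:1])=[O:10])C1.C[C:2]#[CH:4]>>C[c:2]1[c:3](=[O:1])[cH:7][c:8](C2CCCC2)[o:10][cH:4]1`

As drawn, from left to right, either reaction is a [4+2] cycloaddition of an alpha-oxoketene with an alkyne to a 4H-pyran-4-one.

The single change between the two structures stands on C8: the methyl member carries a methyl group there, and the cyclopentyl member carries a cyclopentyl group, joined through one of its ring carbons. In both members C8 is double-bonded to O10 and single-bonded to C7, C7 bears one hydrogen and is double-bonded to C3, and C3 is double-bonded to O1. The partner in both members is propyne, in which a triple bond joins C4, bearing one hydrogen, to C2, bearing a methyl group. Two bonds form: O10-C4 and C3-C2. As drawn, O10-C8 drops to a single bond, C8-C7 rises to a double bond, C7-C3 drops to a single bond, and C4-C2 passes from a triple to a double bond. The changed group thus sits next to O10, one end of a new bond, and C7 stands between C8 and C3, an end of the other. Each product is a six-membered ring with one ring oxygen. In that ring O10 links C8 and C4, C3 carries O1, and C2 bears the methyl group from propyne.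

The level B3LYP-D3(BJ)/def2-SVP and the gas phase apply to every barrier here; gaps of 1.0 kcal/mol or less are left uncalled; the zero of both barriers is the separated molecules; no structure is optimised anew for the other kind of energy: geometries and harmonic frequencies are those of B3LYP-D3(BJ)/def2-SVP; the free energies are for 298.15 K, each molecule taken as an ideal gas at 1 atm; two freely moving molecules have become one body at the saddle point, which trades translation and rotation for vibration, and the free energy counts this trade where the electronic energy does not. The barriers in electronic energy are 16.5 kcal/mol for the methyl member and 18.1 kcal/mol for the cyclopentyl member; between the two lies a gap of 1.6 kcal/mol, the methyl member being the lower. For the methyl member the barrier in free energy is 28.8 kcal/mol, for the cyclopentyl member it is 30.5 kcal/mol; between the two lies a gap of 1.7 kcal/mol, the methyl member being the lower. From electronic energy to free energy the methyl member's barrier moves by +12.3 kcal/mol and the cyclopentyl member's by +12.4 kcal/mol; the cyclopentyl member's barrier less the methyl member's makes a gap of +1.6 kcal/mol before the change and of +1.7 kcal/mol after, a move of 0.1 kcal/mol. Over 301 counted pairs, made of 218 reactions of this class, by size, the median move is 12.7 kcal/mol for a barrier and 0.5 kcal/mol for a gap, and eight gaps of ten move by 0.8 kcal/mol or less; among the 196 pairs with a called gap in electronic energy the order is the same in free energy for 170, the other way round for none and too close to call for 26; the count takes in this pair too. Turning to a further pair of the class, carry the gap over from electronic energy to free energy unchanged and allow 0.8 kcal/mol, which covers eight cases of ten; the barriers themselves move at least twice as far: 12.7 kcal/mol in the median against 0.5 kcal/mol; these numbers leave aside how near the harmonic treatment comes to the truth. With 0.1 kcal/mol, the move of this pair's gap lies within the allowance of 0.8 kcal/mol; the order of the two holds, with the methyl member the lower in electronic energy as in free energy.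

How often such an estimate holds was counted on some computed cases of the class; for further cases it may hold less often.

On the same geometries the more reliable ωB97M-V/def2-TZVP gives electronic barriers of 25.0 kcal/mol for the methyl member and 25.8 kcal/mol for the cyclopentyl member.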